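`Clc1ccc([C:3]#[C:7][CH2:9][B:5]2OCCO2)cc1.[CH2:1]=[O:2]`

The bonds to make and break are C3-C1, B5-O2 and C9-B5, in this reaction: `Clc1ccc([C:3]#[C:7][CH2:9][B:5]2OCCO2)cc1.[CH2:1]=[O:2]>>Clc1ccc([C:3](=[C:7]=[CH2:9])[CH2:1][O:2][B:5]2OCCO2)cc1`. The step drawn here, read from left to right, is a propargylboration of an aldehyde, in which the far end of the triple bond takes the carbonyl carbon over a ring of six. The left side holds two molecules. One is an alkyne, `Clc1ccc([C:3]#[C:7][CH2:9][B:5]2OCCO2)cc1`. C3 and C7 are the two carbons of its triple bond. C3 carries a benzene ring with a chlorine para to the alkyne, and C7 carries the methylene carbon C9. C9 has two hydrogens and is bonded to the boron atom B5. B5 is part of a five-membered ring made up of boron, two oxygens and two methylene carbons, the ester of ethylene glycol. The other molecule is formaldehyde, `[CH2:1]=[O:2]`, with C1 doubly bonded to O2 and two hydrogens on C1. The right side is one molecule, `[CH2:9]=[C:7]=[C:3]([CH2:1][O:2][B:5]1OCCO1)c1ccc(Cl)cc1`, an allene that carries a borate ester on its side chain. C3-C1 is a new bond, and B5-O2 is a new bond as well. C9-B5 is lost: boron passes from C9 to O2 and has three oxygens around it on the right, the two of its ring and O2. O2-C1 drops to a single bond, which leaves C1 as a methylene between C3 and O2. C3-C7, triple on the left, is a double bond on the right, and C7-C9 rises to a double bond. C7 stands between these two double bonds. C3, at one end of the allene, bears the chlorophenyl ring and the side chain through C1. C9, at the other end, bears hydrogens alone. The energies are electronic, in the gas phase; reaction energies are differences between the separate, relaxed molecules of the two sides; the geometries come from B3LYP-D3(BJ)/def2-SVP and stay the same at both levels. The reaction energy of this step is -47.2 kcal/mol at M06-2X/def2-TZVP, -45.4 kcal/mol at ωB97M-V/def2-TZVP: the reaction energy shifts by +1.8 kcal/mol. Among the 48 steps counted for this class, the shift has a median of +1.8 kcal/mol, eight of ten from +1.3 kcal/mol to +2.3 kcal/mol; this step is among those counted and lies inside that span. For a further step in this class, add 1.8 kcal/mol to its reaction energy at M06-2X/def2-TZVP to estimate the one at ωB97M-V/def2-TZVP, allowing 0.5 kcal/mol, as far as that span reaches from the median; the margin is on the shift between the two levels alone, not on how accurate either level is. Worked on this step, -47.2 kcal/mol plus 1.8 kcal/mol makes -45.4 kcal/mol: the value at ωB97M-V/def2-TZVP, to the tenth; the rule aside, 1.8 kcal/mol separates the value at M06-2X/def2-TZVP from the value at ωB97M-V/def2-TZVP.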